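Which bonds have to be made and broken, by their atom labels, in `C=C/[CH:8]=[N+:4](/C)[O-:7].CS(=O)(=O)[C:6]#[N:1]>>C=C[C@H:8]1[N:4](C)[O:7][C:6](S(C)(=O)=O)=[N:1]1`?

The step drawn here, read from left to right, is a 1,3-dipolar cycloaddition of a nitrone to a cyano group.

Two bonds form, C8-N1 and O7-C6. No bond breaks outright: C8-N4 drops to a single bond, and N1-C6 drops to a double bond.

What does each molecule bring? The left-hand molecule carries a positive formal charge on N4 and a negative one on O7, with N4 bonded to O7, to a methyl group and to C8. The right-hand molecule is methanesulfonyl cyanide, with C6 triple-bonded to N1.

What sits at the reacting atoms? C8 bears one hydrogen and a vinyl group. C6 bears the methylsulfonyl group through its sulfur, and N1 bears only C6.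

What does the product look like? The product `C=C[C@@H:8]1[N:1]=[C:6](S(C)(=O)=O)[O:7][N:4]1C` has a five-membered ring that holds O7, N4 and N1 as heteroatoms, and N4 and O7 carry zero formal charge. C8 is drawn there as a stereocentre of one configuration.

Barriers are heights above the separated molecules; the structures are the gas-phase ones throughout, and a solvent model is laid on them in single-point calculations; every barrier here is an electronic energy at B3LYP-D3(BJ)/def2-SVP.

This step's barrier is 2.8 kcal/mol in the gas phase and 4.8 kcal/mol in a conductor-like polarizable continuum model of acetonitrile: a change of +2.0 kcal/mol.

In the class as counted, 56 steps, a median shift of +4.1 kcal/mol is found, and a span of +1.6 kcal/mol to +6.2 kcal/mol for eight of ten; this step, itself counted, lies within that span.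

Where a further step of this class comes in, its barrier in the gas phase plus 4.1 kcal/mol stands for the one in the conductor-like model of acetonitrile; the margin on that is 2.5 kcal/mol (so far does the span reach from its median); that margin is on the change of medium alone; with 2.5 kcal/mol of margin on 4.1 kcal/mol, eight cases of ten share the sign of the shift, while its size runs from +1.6 kcal/mol to +6.2 kcal/mol.

Carried out on this step, the rule gives 2.8 kcal/mol plus 4.1 kcal/mol, that is 6.9 kcal/mol; computed in the conductor-like model of acetonitrile, the barrier is 4.8 kcal/mol, a distance of 2.1 kcal/mol, inside the margin; without the 4.1 kcal/mol of the rule the gap is 2.0 kcal/mol, the smaller of the two: here the 4.1 kcal/mol takes the estimate further off.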